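`[CuH:3]<-1<-2(<-[CH2:1]=[CH:4]1Cn1/c(=C\c3c(OC)cccc3)c([nH]/c(=C\CCCCC)c1=O)=O)<-[P](C)(C)CC[P]2(C)C`

Both phosphorus atoms stay on Cu3 from start to end, and the ring with its amide groups keeps its methoxybenzylidene and hexylidene arms. I write the step down: `[CuH:3]<-1<-2(<-[CH2:1]=[CH:4]1Cn1/c(=C\c3c(OC)cccc3)c([nH]/c(=C\CCCCC)c1=O)=O)<-[P](C)(C)CC[P]2(C)C>>[Cu:3]<-1([CH2:1][CH2:4]Cn2c(/c([nH]c(/c2=C/c2ccccc2OC)=O)=C/CCCCC)=O)<-[P](C)(CC[P]1(C)C)C`. The ligands on Cu3 at the start include bis(dimethylphosphino)ethane. Cu3 also carries H3 and holds C1-C4 side-on; these atoms belong to the allyl arm on a ring nitrogen. In kind, the step is an insertion of an alkene into a copper-hydrogen bond that leaves copper on the end carbon. By the drawing, C4-H3 forms, and Cu3-H3 and Cu3-C4 break. In the final form, I see a propyl chain tied to Cu3 through C1 alone, and C4 is a methylene group. A neural network potential named OrbMol v2 supplied energies and structures; the potential was trained to reproduce ωB97M-V/def2-TZVPD, and geometries and energies carry a correction from a small network, which learned at that level from related steps but from none that leave copper on the end carbon. Now my open questions. Which end of the alkene takes H3? The drawing fixed the direction of addition, the calculation did not find it, and the direction that puts Cu3 on C4 is not part of this account. Do the benzylidene and hexylidene double bonds get a turn? No other reactive group of the molecule was examined. What spin do I give the copper complex? All three points were computed as singlets. Next I follow the shape. What happens around Cu3 on the way up? In the starting form Cu3-H3 is 1.58 Å, at the top of the barrier 1.61 Å. Cu3-C4 is 2.15 Å in the starting form and 2.09 Å at the top of the barrier. What happens to the alkene? In the starting form C4-C1 is 1.36 Å, at the top of the barrier 1.43 Å. Where does H3 sit at the saddle? C4-H3 stands at 1.63 Å at the top of the barrier. What about the final form? Bond lengths at the end are not given, as too few were checked. Now I turn to the energies. Numbers mean gas-phase electronic energy, measured from the starting form. I read a climb of 10.5 kcal/mol to the saddle point. The path began from one starting conformer. The second minimum sits 17.7 kcal/mol below the first. I also note a barrier of 28.2 kcal/mol for the way back. Electronic energies contain no zero-point energy, while a hydrogen moves in this step.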